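`O=C[C:2](=[CH2:3])[CH2:9][S:6][C:1]#[N:8]>>O=C[C:2]([CH2:3][N:8]=[C:1]=[S:6])=[CH2:9]`

`CC(=O)O[C:2](=[CH2:3])[CH2:9][S:6][C:1]#[N:8]>>CC(=O)O[C:2]([CH2:3][N:8]=[C:1]=[S:6])=[CH2:9]`

One class holds both reactions shown: taken from left to right as drawn, either one is a [3,3]-sigmatropic rearrangement of an allylic cyanate or thiocyanate to an isocyanate or isothiocyanate.

The single change between the two structures: the formyl member has a formyl group on C2, and the acetoxy member has an acetoxy group there. The formyl group is joined to C2 through its carbonyl carbon, the acetoxy group through its ester oxygen. One account of the labelled atoms does for both members. Left-hand side: a thiocyanate, with S6 bonded to the methylene carbon C9 and to C1, and C1 triple-bonded to N8; C2 carries the terminal methylene C3 by a double bond. Right-hand side: an isothiocyanate, with the chain N8, C1, S6 attached to C3 through N8, and C9 now the terminal methylene on C2. New bond: N8-C3 forms. Lost bond: S6-C9 breaks. C1-S6 rises to a double bond, and so does C9-C2. N8-C1 drops to a double bond, and C2-C3 drops to a single bond. Note for later: on each side of both reactions, the changed group stands directly on C2, an atom whose bonds to C3 and C9 both change.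

Lower means further towards the negative; at 1.0 kcal/mol or less apart, two reaction energies are too close to call; only the medium changes; the reaction energies stay electronic and at B3LYP-D3(BJ)/def2-SVP; in the solvent model no structure is relaxed again: reactants and products stand as optimised in the gas phase; either member's reaction energy is a difference between the reactant and the product, each at its lowest located minimum: right-hand side less left-hand side.

In the gas phase the formyl member shows a reaction energy of -10.1 kcal/mol, the acetoxy member one of -11.9 kcal/mol; the two differ by 1.8 kcal/mol, with the acetoxy member the lower.

The formyl member has a reaction energy of -8.8 kcal/mol in a conductor-like polarizable continuum model of acetonitrile, the acetoxy member one of -9.7 kcal/mol; neither is named as the lower, since 0.9 kcal/mol is too close to call.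

The acetoxy member's reaction energy less the formyl member's equals the energy of an exchange on paper, in which the acetoxy member's reaction runs forwards and the formyl member's backwards.

The formyl member's reaction energy shifts by +1.3 kcal/mol between the gas phase and the conductor-like model of acetonitrile; the acetoxy member's shifts by +2.2 kcal/mol; the difference reads -1.8 kcal/mol in the gas phase and -0.9 kcal/mol in the conductor-like model of acetonitrile and so changes by 0.9 kcal/mol.

Within the class (205 counted pairs from 147 reactions), a reaction energy shifts by 2.8 kcal/mol in the median, a difference by 0.5 kcal/mol (sizes only); eight in ten differences change by 1.0 kcal/mol at most; for the 151 pairs that can be ranked in the gas phase, the ranking in the conductor-like model of acetonitrile is the same in 136, reversed in none and too close to call in 15; this pair was itself counted.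

If a further pair from the class is to be judged, take the difference in the conductor-like model of acetonitrile to be its value in the gas phase: within 1.0 kcal/mol of that value eight times out of ten; in 136 of the 151 ranked pairs the lower member stays the same; one reaction energy alone shifts by 2.8 kcal/mol in the median, at least double the 0.5 kcal/mol of a difference; the 1.0 kcal/mol reflects how the differences scatter, not how accurate the continuum model is.

This pair: a change of 0.9 kcal/mol in the difference, within the 1.0 kcal/mol that covers eight pairs in ten; the ranking that can be given in the gas phase, with the acetoxy member lower, is too close to call in the conductor-like model of acetonitrile.

How often such an estimate holds was counted on some computed cases of the class; for further cases it may hold less often.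

The gas-phase reaction energies are better taken from ωB97M-V/def2-TZVP, which on the same geometries gives -1.9 kcal/mol for the formyl member and -4.0 kcal/mol for the acetoxy member.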